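`F[C:5]1=[CH:4][CH:9]=[CH:7][C@H:2]1[SiH3:1]>>F[C:5]1([SiH3:1])[CH:4]=[CH:9][CH:7]=[CH:2]1`

`COC(=O)[C:5]1=[CH:4][CH:9]=[CH:7][C@H:2]1[SiH3:1]>>COC(=O)[C:5]1([SiH3:1])[CH:4]=[CH:9][CH:7]=[CH:2]1`

One class holds both reactions shown: taken from left to right as drawn, either one is a [1,5]-sigmatropic shift of a silyl group around a cyclopentadiene ring.

In the fluoro member and the methoxycarbonyl member alike, a five-membered carbon ring bearing a silyl group stands on both sides of the arrow. On the left-hand side of each reaction, the silyl group is attached through Si1 to C2, a ring carbon that carries a hydrogen, and the ring has its double bonds at C5-C4 and C9-C7. On the right-hand side, Si1 is attached to C5, and the ring has its double bonds at C4-C9 and C2-C7. Si1-C5 is a new bond, and Si1-C2 is lost. C5-C4 drops to a single bond, and C9-C7 drops to a single bond. C4-C9 rises to a double bond, and C2-C7 rises to a double bond. The one group that is changed stands on C5: a fluorine atom in the fluoro member, and an ester group joined through its carbonyl carbon in the methoxycarbonyl member. On the left-hand side, this group sits on the atom that gains the new bond, next to C2, the atom that loses the silyl group. On the right-hand side, it shares C5 with the silyl group.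

The structures of reactants and products were optimised once, at B3LYP-D3(BJ)/def2-SVP, and both levels use them; right-hand side less left-hand side, taken between the reactant and the product, each at its lowest located minimum: that is either member's reaction energy; neither the kind of energy nor the medium changes: each number is an electronic reaction energy in the gas phase; lower means more negative or less positive, and a lower member is named only where the two differ by more than 1.0 kcal/mol.

For the reaction energy at B3LYP-D3(BJ)/def2-SVP the calculation returns 9.3 kcal/mol for the fluoro member and 6.6 kcal/mol for the methoxycarbonyl member; the difference comes to 2.7 kcal/mol, and the lower value belongs to the methoxycarbonyl member.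

At B3LYP-D3(BJ)/def2-TZVP the fluoro member shows a reaction energy of 8.2 kcal/mol, the methoxycarbonyl member one of 6.2 kcal/mol, so that the methoxycarbonyl member lies 2.0 kcal/mol lower.

On paper, the methoxycarbonyl member's reaction forwards and the fluoro member's backwards add up to an exchange, whose energy is the methoxycarbonyl member's reaction energy less the fluoro member's.

Between B3LYP-D3(BJ)/def2-SVP and B3LYP-D3(BJ)/def2-TZVP the shifts in reaction energy are -1.1 kcal/mol for the fluoro member, -0.4 kcal/mol for the methoxycarbonyl member; that takes the difference from -2.7 kcal/mol to -2.0 kcal/mol: a change of 0.7 kcal/mol.

From 107 reactions of this class 132 pairs were formed and counted: signs aside, the median is 0.4 kcal/mol for a reaction energy's shift and 0.4 kcal/mol for a difference's change, and 0.8 kcal/mol bounds the change in eight pairs out of ten; of 112 pairs with a lower member at B3LYP-D3(BJ)/def2-SVP, that member is still the lower at B3LYP-D3(BJ)/def2-TZVP in 101, the other one in none, and the call is too close in 11; that count includes this pair.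

In the case of one more pair from this class, no correction is applied: the difference at B3LYP-D3(BJ)/def2-SVP is taken over at B3LYP-D3(BJ)/def2-TZVP, and eight times out of ten that misses by 0.8 kcal/mol or less; in 101 of the 112 ranked pairs the lower member stays the same; single reaction energies are shifted no more than differences in this class: 0.4 kcal/mol against 0.4 kcal/mol in the median; agreement between the two settings is counted; the accuracy of either level is a separate matter.

Carried over unchanged, this pair's difference would be off by 0.7 kcal/mol, within the 0.8 kcal/mol allowed; the methoxycarbonyl member stays the lower member, at B3LYP-D3(BJ)/def2-SVP and at B3LYP-D3(BJ)/def2-TZVP.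

How often such an estimate holds was counted on some computed cases of the class; for further cases it may hold less often.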